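`FC(F)(F)/[CH:7]=[CH:9]/[CH2:8][Si:4](F)(F)F>>FC(F)(F)[C@@H:7]([CH:9]=[CH2:8])[Si:4](F)(F)F`

`F[Si:4](F)(F)[CH2:8]/[CH:9]=[CH:7]/c1cccnc1>>F[Si:4](F)(F)[C@@H:7](c1cccnc1)[CH:9]=[CH2:8]`

One class holds both reactions shown: taken from left to right as drawn, either one is a 1,3-silyl shift of an allylsilane.

The trifluoromethyl member and the 3-pyridyl member have the same three-carbon chain, C8, C9 and C7, and the same trifluorosilyl group, whose silicon is Si4. On the left-hand side of each stands an allylsilane: Si4 sits on the methylene end of the chain, C8, and the double bond lies between C9 and C7. On the right-hand side of each stands its isomer: Si4 sits on C7, and the chain ends in a vinyl group made up of C9 and C8. The right-hand side has a new bond, Si4-C7, and Si4-C8 is gone. C8-C9 rises to a double bond, and C9-C7 drops to a single bond. The one group that is changed stands on C7: a trifluoromethyl group in the trifluoromethyl member, a 3-pyridyl group in the 3-pyridyl member. On the left-hand side that group sits directly on C7, an atom whose bonds change, at the other end of the chain from Si4. On the right-hand side it sits on C7 again, and there it shares that carbon with Si4.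

For both members the reaction energy is taken between the reactant and the product, each at its lowest located minimum, right-hand side less left-hand side; reactants and products keep the structures optimised at B3LYP-D3(BJ)/def2-SVP, where their harmonic frequencies are computed as well; the level B3LYP-D3(BJ)/def2-SVP and the gas phase are common to the four reaction energies; lower means further towards the negative; at 1.0 kcal/mol or less apart, two reaction energies are too close to call; zero-point correction means adding, for each molecule, the energy that its harmonic vibrations keep at absolute zero.

For the reaction energy in electronic energy the calculation returns 2.5 kcal/mol for the trifluoromethyl member and 6.0 kcal/mol for the 3-pyridyl member, so that the trifluoromethyl member lies 3.5 kcal/mol lower.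

In the zero-point-corrected energy the reaction energy of the trifluoromethyl member is 2.4 kcal/mol and that of the 3-pyridyl member 5.8 kcal/mol, so that the trifluoromethyl member lies 3.4 kcal/mol lower.

On paper, the 3-pyridyl member's reaction forwards and the trifluoromethyl member's backwards add up to an exchange, whose energy is the 3-pyridyl member's reaction energy less the trifluoromethyl member's.

As the kind of energy changes, the trifluoromethyl member's reaction energy shifts by -0.1 kcal/mol, the 3-pyridyl member's by -0.2 kcal/mol: the difference goes from +3.5 kcal/mol to +3.4 kcal/mol, a change of 0.1 kcal/mol.

The count for this class covers 241 pairs built from 183 reactions: 0.2 kcal/mol is the median size of a difference's change, 0.2 kcal/mol that of a reaction energy's shift; in eight pairs out of ten the change is 0.3 kcal/mol or less; for the 133 pairs that can be ranked in electronic energy, the ranking in the zero-point-corrected energy is the same in 120, reversed in none and too close to call in 13; that count includes this pair.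

Looking ahead to the next pair of this class, the difference in electronic energy serves as the estimate in the zero-point-corrected energy, to within 0.3 kcal/mol eight times out of ten; of the 133 ranked pairs the ranking survives in 120; here the difference is no steadier than a single reaction energy, whose median shift is 0.2 kcal/mol against 0.2 kcal/mol; whether the harmonic treatment is right in itself, these counts do not say.

Held against that rule, this pair's difference changes by 0.1 kcal/mol, within the rule's 0.3 kcal/mol; and the trifluoromethyl member keeps the lower reaction energy from electronic energy to the zero-point-corrected energy.

How often such an estimate holds was counted on some computed cases of the class; for further cases it may hold less often.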